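Student: When people quote "the barrier" for this step, which number do they mean?

Tutor: There are several correct ones, so let us start from the drawing: `CN(C)/[CH:3]=[CH:4]/[CH:8]=[CH2:2].FC[CH:6]=[O:1]>>CN(C)[C@@H:3]1[CH:4]=[CH:8][CH2:2][O:1][C@H:6]1CF`. The dimethylamino group sits on C3, at one end of the chain C3, C4, C8, C2, and C2 is a bare methylene end. In the other molecule C6 is double-bonded to O1, and the fluoromethyl group sits on C6. Two bonds form, C3-C6 and C2-O1. C4-C8 rises to a double bond, while C3-C4, C8-C2 and C6-O1 each drop to a single bond. The product holds a six-membered ring that contains O1.

As drawn, from left to right, this step is a hetero-Diels-Alder reaction of a diene with a heterodienophile.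

From these structures alone, a forecaster reasoned that the nitrogen lone pair would lift the filled frontier orbital of the diene. It reasoned that the pull of the fluorine would lower the empty orbital of the carbonyl. A small gap between those two orbitals should keep the barrier low. For the reaction energy, the forecaster argued that two sigma bonds in place of two pi bonds would outweigh the conjugation lost from the nitrogen. It expected a clearly downhill step.

For the energies from here on, the level is ωB97M-V/def2-TZVP//B3LYP-D3(BJ)/def2-SVP in the gas phase, the energies are given in electronic energy and a barrier is counted from the separated molecules, unless something else is named. The transition state computed for this step is the exo one. The calculation finds a barrier that comes to 31.1 kcal/mol above the separated molecules, in electronic energy at ωB97M-V/def2-TZVP//B3LYP-D3(BJ)/def2-SVP in the gas phase. The blind forecast of 14.0 kcal/mol for the barrier in electronic energy above the separated molecules at ωB97M-V/def2-TZVP//B3LYP-D3(BJ)/def2-SVP in the gas phase turned out 17.1 kcal/mol too low.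

Now keep the same saddle point and change the kind of energy. With vibrations brought in, the next entry is a barrier that comes to 33.5 kcal/mol above the separated molecules, in electronic energy with zero-point energy at ωB97M-V/def2-TZVP//B3LYP-D3(BJ)/def2-SVP in the gas phase. Thermal terms then give a barrier that comes to 32.2 kcal/mol above the separated molecules, in enthalpy at ωB97M-V/def2-TZVP//B3LYP-D3(BJ)/def2-SVP in the gas phase. Free energy comes next, as a barrier that comes to 47.2 kcal/mol above the separated molecules, in free energy (harmonic, 1 atm) at ωB97M-V/def2-TZVP//B3LYP-D3(BJ)/def2-SVP in the gas phase.

The treatment of low modes after Grimme gives each vibration an entropy between that of a harmonic oscillator and that of a free rotor, nearer the rotor the softer the vibration, while zero-point energy and enthalpy stay harmonic. That treatment yields a barrier that comes to 47.5 kcal/mol above the separated molecules, in free energy (low modes after Grimme, 1 atm) at ωB97M-V/def2-TZVP//B3LYP-D3(BJ)/def2-SVP in the gas phase.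

The standard state is the remaining choice. The harmonic treatment now yields a barrier that comes to 45.4 kcal/mol above the separated molecules, in free energy (harmonic, 1 M) at ωB97M-V/def2-TZVP//B3LYP-D3(BJ)/def2-SVP in the gas phase. With the low modes treated after Grimme, we reach a barrier that comes to 45.6 kcal/mol above the separated molecules, in free energy (low modes after Grimme, 1 M) at ωB97M-V/def2-TZVP//B3LYP-D3(BJ)/def2-SVP in the gas phase.

So far every count has begun at the separated molecules. The other zero is the complex that the two partners form. Starting there, the calculation reports a barrier that comes to 35.2 kcal/mol above the complex of the two partners, in electronic energy at ωB97M-V/def2-TZVP//B3LYP-D3(BJ)/def2-SVP in the gas phase. The same zero in the low-mode free energy gives a barrier that comes to 38.3 kcal/mol above the complex of the two partners, in free energy (low modes after Grimme, 1 M) at ωB97M-V/def2-TZVP//B3LYP-D3(BJ)/def2-SVP in the gas phase. Counted from the complex of the two partners the barrier in electronic energy at B3LYP-D3(BJ)/def2-SVP in the gas phase is 6.8 kcal/mol higher than counted from the separated molecules. One caution: in a basis of this size each partner borrows the other's basis functions once the two are close, which lowers the complex and the transition state by a few kcal/mol against the separated molecules (basis-set superposition).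

Finally, consider where the step leads. The path shows a -16.0 kcal/mol reaction energy between the minima at the two ends of the path, in electronic energy at ωB97M-V/def2-TZVP//B3LYP-D3(BJ)/def2-SVP in the gas phase. The smaller basis shows a -11.9 kcal/mol reaction energy between the minima at the two ends of the path, in electronic energy at B3LYP-D3(BJ)/def2-SVP in the gas phase. The free molecules show a -21.7 kcal/mol reaction energy between the separate, relaxed molecules of the two sides, in electronic energy at ωB97M-V/def2-TZVP//B3LYP-D3(BJ)/def2-SVP in the gas phase. The blind forecast of -22.0 kcal/mol for the reaction energy in electronic energy between the separate, relaxed molecules of the two sides at ωB97M-V/def2-TZVP//B3LYP-D3(BJ)/def2-SVP in the gas phase turned out 0.3 kcal/mol too low, which counts as a hit.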